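In `c1coc([C:2](=[CH2:5])/[CH:9]=[CH:3]\[CH:8]=[CH:4]/[CH3:1])n1` the methyl carbon C1 sits on C4 at one end of a conjugated chain, and H1 is the hydrogen on C1 that moves. The chain runs through C4, C8, C3 and C9 to C2, which bears an oxazole ring, joined through its carbon between nitrogen and oxygen, and also a terminal methylene, C5. Double bonds stand at C4-C8, C3-C9 and C2-C5; C5 ends this triene, and C1 stands just beyond its other end.

Two rival paths start here, and both break H1-C1. One is the one-seven hydrogen shift to EZ-alkenes, `c1coc([C:2](=[CH2:5])/[CH:9]=[CH:3]\[CH:8]=[CH:4]/[CH3:1])n1>>c1coc(/[C:2]([CH3:5])=[CH:9]/[CH:3]=[CH:8]\[CH:4]=[CH2:1])n1`, where H1-C5 forms. On this path C1-C4, C8-C3 and C9-C2 each rise to a double bond, and C4-C8, C3-C9 and C2-C5 each drop to a single bond. Its product is `[CH2:1]=[CH:4]/[CH:8]=[CH:3]\[CH:9]=[C:2](/[CH3:5])c1ncco1`, with a methyl group at C5 on C2 and a terminal methylene at C1. The other is the one-five hydrogen shift to Z-alkene, `C=C(c1ncco1)/[CH:9]=[CH:3]\[CH:8]=[CH:4]/[CH3:1]>>C=C(c1ncco1)[CH2:9]/[CH:3]=[CH:8]\[CH:4]=[CH2:1]`, where H1-C9 forms. Here C1-C4 and C8-C3 each rise to a double bond, and C4-C8 and C3-C9 each drop to a single bond. Its product is `[CH2:1]=[CH:4]/[CH:8]=[CH:3]\[CH2:9]C(=C)c1ncco1`, in which the methylene C5 and the oxazole ring stay on C2, and C9 is a saturated carbon between C2 and C3.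

The forecaster reasoned that the shift to C5 would engage the whole chain and delocalise over the triene and the oxazole ring. It thought that the shift to C9 would leave the C2-C5 double bond and the oxazole ring as spectators. The forecaster argued that the arrangement on the way to C5 would be the less tight one. It reasoned that the product of the shift to C5 would keep more conjugation. The forecaster expected that the shift to C5 would have the lower barrier; it also guessed how wide the gap would be.

Energies are given in electronic energy at ωB97M-V/def2-TZVP//B3LYP-D3(BJ)/def2-SVP in the gas phase and a barrier is counted from the reactant at its lowest located minimum, unless something else is named. For the order of the two paths, the blind forecast that the one-seven hydrogen shift to EZ-alkenes path would have the lower barrier holds: the barrier in electronic energy above the reactant at its lowest located minimum at ωB97M-V/def2-TZVP//B3LYP-D3(BJ)/def2-SVP in the gas phase on the one-seven hydrogen shift to EZ-alkenes path, 24.6 kcal/mol, is lower than that on the one-five hydrogen shift to Z-alkene path, 39.6 kcal/mol. The blind forecast of 10.0 kcal/mol for the gap by which the one-seven hydrogen shift to EZ-alkenes path would lie below the other, both barriers taken in electronic energy above the reactant at its lowest located minimum at ωB97M-V/def2-TZVP//B3LYP-D3(BJ)/def2-SVP in the gas phase, came out 5.0 kcal/mol too small.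

Each path can now be followed to its saddle point, where H1 stands between two carbons. The charges are IAO charges and the bond orders are of Wiberg's kind, in the IAO basis, at B3LYP-D3(BJ)/def2-SVP. The shift to C5 passes through a saddle point with lengths of 1.38 Å for H1-C5 and 1.35 Å for H1-C1 at the transition state of the one-seven hydrogen shift to EZ-alkenes path. H1-C1 and H1-C5 are about equally far along at the transition state of the one-seven hydrogen shift to EZ-alkenes path. The shift to C9 passes through one with lengths of 1.46 Å for H1-C9 and 1.43 Å for H1-C1 at the transition state of the one-five hydrogen shift to Z-alkene path. H1-C1 and H1-C9 are about equally far along at the transition state of the one-five hydrogen shift to Z-alkene path. On the position of these saddle points along the paths, the transition state is central in both paths.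

Between the two saddle points, the barrier in electronic energy above the reactant at its lowest located minimum at ωB97M-V/def2-TZVP//B3LYP-D3(BJ)/def2-SVP in the gas phase of the one-five hydrogen shift to Z-alkene path lies 15.0 kcal/mol above that of the one-seven hydrogen shift to EZ-alkenes path. The one-seven hydrogen shift to EZ-alkenes path is favoured over the one-five hydrogen shift to Z-alkene path, of the paths computed. A second pair of barriers comes from the geometry optimisation itself: the barrier in electronic energy above the reactant at its lowest located minimum at B3LYP-D3(BJ)/def2-SVP in the gas phase on the one-seven hydrogen shift to EZ-alkenes path, 17.2 kcal/mol, is lower than that on the one-five hydrogen shift to Z-alkene path, 37.1 kcal/mol. Each shift ends in its own product, and for these the reaction energy in electronic energy between the reactant and the product, each at its lowest located minimum at ωB97M-V/def2-TZVP//B3LYP-D3(BJ)/def2-SVP in the gas phase on the one-five hydrogen shift to Z-alkene path, 1.1 kcal/mol, is higher than that on the one-seven hydrogen shift to EZ-alkenes path, -4.3 kcal/mol.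

Next come the atoms at the two saddle points. The two paths are about the same in the charge on H1 and the charge on C1, all at the transition state. The receiving carbons carry a charge of -0.32 e on C5 at the transition state of the one-seven hydrogen shift to EZ-alkenes path and a charge of -0.21 e on C9 at the transition state of the one-five hydrogen shift to Z-alkene path. Now the bond that both paths break. H1-C1 at the transition state of the one-five hydrogen shift to Z-alkene path, 1.43 Å, is longer than that bond at the transition state of the one-seven hydrogen shift to EZ-alkenes path, 1.35 Å. Does the H1-C1 distance at the transition state go along with the barrier here?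

In this pair the lower barrier in electronic energy above the reactant at its lowest located minimum at ωB97M-V/def2-TZVP//B3LYP-D3(BJ)/def2-SVP in the gas phase goes with the shorter H1-C1 distance at the transition state.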